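How high is the barrier to turning the amide group of this chromone, and what does the molecule do on the way over it? The case is `[O:8]=[C:4]([NH:2][c:5]1nnn[nH:6]1)[c:1]1[o:3]c2c(cc(cc2)C)c(c1-c1ccccc1)=O`. Both energies and geometries come from OrbMol v2, which is a neural network potential. The drawing holds a fused core: a benzene ring bearing a methyl group, joined to a pyranone ring whose ring oxygen is O3. C1 is bonded to O3, to the ring carbon carrying a phenyl group, and to C4, the carbon of the amide. The motion is a turn about the carbon-nitrogen bond of an N-aryl amide. C4 carries O8 and N2, and N2 carries H2 and C5. C5 belongs to a tetrazole ring, and the ring nitrogen bonded to C5 carries H6. Two oxygens sit beside the moving part, O8 on C4 and O3 on C1, and H2 and H6 can face them. The drawing leaves several things open. Which group on N2 faces O8 at each end? Where do the groups on N2 lie at the top? How far does the C4-N2 bond stretch? Does N2 keep its three bonds in one plane? Does the bond to O8 change? Which contacts to O3 and O8 survive the turn? Do the chromone and the tetrazole stay still while the amide turns? The answers come in turn, from shape to energy. C5 and H2 trade places: C5 is on the side of O8 in the form it leaves, H2 in the form it reaches. At the transition state the dihedral angle O8-C4-N2-H2 comes to 71°; it is about -175° in the form it leaves and about 10° in the form it reaches. The dihedral angle O8-C4-N2-C5 is about 0° in the form it leaves, -58° at the saddle and about 170° in the form it reaches. At the transition state both groups on N2 lean toward O8, one on each face of the carbonyl plane. Only one of the two paths over the top was calculated. C4-N2 is 1.37 Å in the form it leaves, 1.45 Å at the saddle and 1.37 Å in the form it reaches. OrbMol v2 aims to copy ωB97M-V in def2-TZVPD. The angle sum at N2 reads about 340° at the saddle, against 360° in the form it leaves and 357° in the form it reaches. At the saddle point C4-O8 measures 1.19 Å; it is 1.21 Å in the form it leaves and 1.21 Å in the form it reaches. The distance H2···O3 measures 3.6 Å at the saddle, against 2.2 Å in the form it leaves and 4.0 Å in the form it reaches. H6···O8 is 2.2 Å in the form it leaves, 3.4 Å at the saddle and 4.5 Å in the form it reaches. The group joined through C1-C4 turns as well. The tilt about C1-C4, counted from flat, goes from about 25° in the form it leaves to about 55° at the transition state and to about 75° in the form it reaches. A turn about N2-C5 comes with the motion. Gas-phase electronic energy is meant, measured from the starting form. The turn carries a barrier of 21.7 kcal/mol. The barrier comes from a single initial conformer. The step ends 5.6 kcal/mol above its start. The same profile gives 16.1 kcal/mol for the reverse step.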